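Question: which bonds change in the step `CC(=O)OC[Si:4](C)(C)[N:1](C)[C:5](C)=[O:9]>>CC(=O)OC[Si:4](C)(C)[O:9]/[C:5](C)=[N:1]/C`, and what barrier does it have? Si4 carries two methyl groups, a methylene group and N1, and the methylene group is capped by an acetoxy group. N1 carries a methyl group and C5 as well as Si4, and it has no hydrogen. C5 carries a methyl group and a double bond to O9, which has no other bond in the reactant. N1, C5 and O9 make up an amide unit with silicon on its nitrogen. The molecule is neutral and has no formal charges. As drawn, from left to right, this step is a 1,3-shift of a silyl group from nitrogen to oxygen. The Si4-N1 bond breaks and the Si4-O9 bond forms. C5-O9 drops to a single bond, and N1-C5 rises to a double bond. The product is a silyl imidate: O9 now bridges Si4 and C5, and N1, now an imine nitrogen, bears its methyl group and the double bond to C5. Both barriers are electronic energies in the gas phase, counted from the reactant at its lowest located minimum, on geometries from B3LYP-D3(BJ)/def2-SVP. Between B3LYP-D3(BJ)/def2-SVP and B3LYP-D3(BJ)/def2-TZVP this step's barrier moves by +0.6 kcal/mol: from 15.3 kcal/mol to 15.9 kcal/mol. Of its class 185 steps are computed alike: for them that move has a median of -0.5 kcal/mol, and eight of ten lie between -0.9 kcal/mol and -0.2 kcal/mol: this step lies over the upper end of that span. The barrier at B3LYP-D3(BJ)/def2-TZVP of a next step computed alike is estimated by its barrier at B3LYP-D3(BJ)/def2-SVP with the class's median added, give or take 0.4 kcal/mol: the sum lay that near in eight of ten or more of the steps counted. This step's own barriers, 15.3 kcal/mol at B3LYP-D3(BJ)/def2-SVP and 15.9 kcal/mol at B3LYP-D3(BJ)/def2-TZVP, differ by 0.6 kcal/mol; once the median is added the distance is 1.1 kcal/mol (the sum: 14.8 kcal/mol): outside the allowance; on this step the median added makes the miss larger, not smaller. The 185 steps counted include this step.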